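Take `c1c(ccc(c1)SC)/C=C1/C(C)=C([C@H]([C:1]([N:3]2[CH2:4]CC(C[CH2:2]2)N2CCCCC2)=[O:5])C)c2c1ccc(F)c2`, compound P. Starting at the methylsulfanyl group, the walk crosses a benzene ring and a vinylic link into an indene ring system carrying a methyl group and a fluorine atom. From the indene, a methyl-bearing carbon leads to carbonyl carbon C1, which holds O5 and joins N3 of a piperidine ring; the opposite carbon of that ring carries a second piperidine through its nitrogen. OrbMol v2 (a neural network potential) produced both geometries and energies. C2 and C4 of compound P trade places: C2 is on the side of O5 before the turn, C4 after the turn. At the saddle point C1-N3 of compound P comes to 1.43 Å; it is 1.36 Å before the turn and 1.36 Å after the turn.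

Next comes `[O:9]=[C:6]([N:7]1[CH2:10]CC[C@](C2CCN(Cc3ccc(cc3)Br)CC2)(c2ccccc2)[CH2:8]1)C(F)(F)F`, compound Q. From the bromine on its benzene ring, a benzylic carbon leads to the nitrogen of a piperidine ring, whose opposite carbon joins a quaternary carbon. That quaternary carbon also holds a phenyl group and lies in a second piperidine ring, bonded to C8; N7 of this ring carries C6, which holds O9 and a trifluoromethyl group. Before the turn C8 of compound Q stands on the side of O9, and after the turn C10 does. At the transition state C6-N7 of compound Q comes to 1.42 Å; it is 1.35 Å before the turn and 1.35 Å after the turn.

Last is `C12([CH2:11][N:15]([CH2:14]CO1)[C:12](=[O:13])[c:16]1cccs1)CCN(CC2)Cc1ccc(Cl)cc1`, compound R. From the chlorine on its benzene ring, a benzylic carbon leads to a piperidine nitrogen, and the opposite carbon of that ring is a spiro centre shared with a morpholine ring. In the morpholine, C11 links the spiro centre to N15, C14 lies on the oxygen side of N15, and N15 carries C12, which holds O13 and thiophene carbon C16. Before the turn C11 of compound R stands on the side of O13, and after the turn C14 does. C12-N15 of compound R is 1.36 Å before the turn, 1.43 Å at the transition state and 1.37 Å after the turn. The group joined through C12-C16 of compound R turns as well. Each shows a turn around the bond from carbon to nitrogen of a tertiary amide.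

How do the barriers rank? Barriers start from the starting minimum, in gas-phase electronic energy. The calculation returns a climb of 22.2 kcal/mol to the saddle point for compound P and a climb of 17.1 kcal/mol to the saddle point for compound Q. Alongside these stands a barrier of 10.2 kcal/mol for compound R. One starting conformer of each molecule was followed. The end of compound P lies 6.3 kcal/mol above the start. OrbMol v2 was fitted to ωB97M-V/def2-TZVPD. The end minus the start of compound Q is 0.8 kcal/mol, too little to call one the lower. Each molecule has a single computed transition state here, and more may exist. The end minus the start of compound R comes to 0.3 kcal/mol, and the two count as level. The barriers rise in the order compound R, compound Q, compound P. Their carbonyl carbons carry a methyl-bearing carbon in compound P, a trifluoromethyl group in compound Q and a thiophene ring in compound R. These are different molecules, so a gap in barrier need not come from the axis alone.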